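How high is the barrier of the step `c1cc([c:2]c(N(C[CH:7]=[CH2:1])C(=O)COc2c(cc(cc2)Cl)C)c1OC)-c1c(=O)oc2c(c1)cccc2>>c12ccccc1cc(c(o2)=O)-c1[c:2]2[C@@H:7](CN(C(=O)COc3ccc(cc3C)Cl)c2c(cc1)OC)[CH2:1]`? The change drawn is an attack of an aryl radical on an allyl group that closes a five-membered ring.

Read the structures. In the reactant, C2 is a carbon of the benzene ring that carries neither hydrogen nor substituent, and it is the radical centre. One ring neighbour of C2 bears the fused lactone group; the other bears the nitrogen. That nitrogen carries an acyl group and the allyl group, whose inner alkene carbon is C7 and whose terminal methylene is C1. The methoxy group stands on the ring carbon next to the nitrogen-bearing one.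

One bond has to form: C7-C2 forms. No bond breaks. C1-C7 falls to a single bond, and in the product C1 is a methylene end and the radical centre, while C7 is a ring carbon joined to C2.

How long is the forming bond at the saddle point, and how far has the allyl double bond changed there? The forming bond appears as C7-C2 at 2.32 Å at the transition state, against C7-C2 at 1.52 Å at the end of the path. For the allyl double bond, the optimised structures have C1-C7 at 1.32 Å in the path's first minimum, C1-C7 at 1.34 Å at the saddle point and C1-C7 at 1.48 Å at the path's end.

What does this geometry cost in energy? The source of both energies and geometries is a neural network potential, OrbMol v2. For the energies, numbers mean gas-phase electronic energy, counted from the minimum on the reactant side. The calculation gives this closure a barrier of 3.3 kcal/mol. Where does the step finish? The product comes out with a -33.0 kcal/mol reaction energy between the path's two minima. The path was traced from a single initial conformer. The potential approximates ωB97M-V/def2-TZVPD.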